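The bonds to be made in `CC(C)/[CH:7]=[S+:5]/[O-:1].NC(=O)[CH:8]=[CH2:3]>>CC(C)[C@H:7]1[S:5][O:1][CH2:3][C@H:8]1C(N)=O` are C7-C8 and O1-C3. C7 carries the isopropyl group and is joined to S5, C8 carries the carboxamide group, and C3 is the methylene end of the partner. In the same step C7-S5 drops to a single bond and C8-C3 drops to a single bond. The drawn product is a five-membered ring of C7, S5, O1, C3 and C8. The step drawn here, read from left to right, is a 1,3-dipolar cycloaddition of a sulfine (a thiocarbonyl oxide) to an alkene. The saddle point and the minima on both sides were optimised at B3LYP-D3(BJ)/def2-SVP. At that saddle point the reacting atoms form a ring of five atoms, and the transition state is endo, with the carbonyl group of the carboxamide s-trans to the reacting C8-C3 double bond. Every other level named in this paragraph is a single point on these geometries. How high is the barrier of this step, and how large is its reaction energy? How far do the two numbers differ from one level to the next?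

For the numbers that come, energies are given in electronic energy at B3LYP-D3(BJ)/def2-SVP in the gas phase, unless something else is named, and a barrier is counted from the separated molecules. For the passage through the saddle point, the calculation finds a barrier of 4.3 kcal/mol in electronic energy above the separated molecules at B3LYP-D3(BJ)/def2-SVP in the gas phase. Between the starting pair and the ring stands a reaction energy of -47.4 kcal/mol in electronic energy between the separate, relaxed molecules of the two sides at B3LYP-D3(BJ)/def2-SVP in the gas phase.

The first single point changes the basis set alone. For the saddle point it yields a barrier of 5.1 kcal/mol in electronic energy above the separated molecules at B3LYP-D3(BJ)/6-31G(d)//B3LYP-D3(BJ)/def2-SVP in the gas phase. The two sides of the step then stand at a reaction energy of -45.9 kcal/mol in electronic energy between the separate, relaxed molecules of the two sides at B3LYP-D3(BJ)/6-31G(d)//B3LYP-D3(BJ)/def2-SVP in the gas phase. Set against B3LYP-D3(BJ)/def2-SVP, B3LYP-D3(BJ)/6-31G(d)//B3LYP-D3(BJ)/def2-SVP moves the barrier, counted from the separated molecules, by 0.7 kcal/mol, which counts as about the same, both in electronic energy in the gas phase.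

The next single point keeps that basis set and is the one level here that lacks the dispersion term. The saddle point now carries a barrier of 16.1 kcal/mol in electronic energy above the separated molecules at B3LYP/6-31G(d)//B3LYP-D3(BJ)/def2-SVP in the gas phase. For the closed ring the calculation arrives at a reaction energy of -35.7 kcal/mol in electronic energy between the separate, relaxed molecules of the two sides at B3LYP/6-31G(d)//B3LYP-D3(BJ)/def2-SVP in the gas phase. Set against B3LYP-D3(BJ)/def2-SVP, B3LYP/6-31G(d)//B3LYP-D3(BJ)/def2-SVP raises the barrier, counted from the separated molecules, by 11.7 kcal/mol, both in electronic energy in the gas phase.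

With the dispersion term back in place, the basis set changes once again. The same saddle point now comes out with a barrier of 13.9 kcal/mol in electronic energy above the separated molecules at B3LYP-D3(BJ)/def2-TZVP//B3LYP-D3(BJ)/def2-SVP in the gas phase. The ring, for its part, stands at a reaction energy of -27.4 kcal/mol in electronic energy between the separate, relaxed molecules of the two sides at B3LYP-D3(BJ)/def2-TZVP//B3LYP-D3(BJ)/def2-SVP in the gas phase. Set against B3LYP-D3(BJ)/def2-SVP, B3LYP-D3(BJ)/def2-TZVP//B3LYP-D3(BJ)/def2-SVP raises the barrier, counted from the separated molecules, by 9.5 kcal/mol, both in electronic energy in the gas phase.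

What happens when that basis set stays and the functional changes? The step then shows a barrier of 12.7 kcal/mol in electronic energy above the separated molecules at PBE0-D3(BJ)/def2-TZVP//B3LYP-D3(BJ)/def2-SVP in the gas phase. Its two sides are separated by a reaction energy of -36.1 kcal/mol in electronic energy between the separate, relaxed molecules of the two sides at PBE0-D3(BJ)/def2-TZVP//B3LYP-D3(BJ)/def2-SVP in the gas phase. Set against B3LYP-D3(BJ)/def2-SVP, PBE0-D3(BJ)/def2-TZVP//B3LYP-D3(BJ)/def2-SVP raises the barrier, counted from the separated molecules, by 8.3 kcal/mol, both in electronic energy in the gas phase.

The remaining level differs in functional and basis set alike. On the structures of this step it yields a barrier of 13.1 kcal/mol in electronic energy above the separated molecules at ωB97X-D/6-311+G(d,p)//B3LYP-D3(BJ)/def2-SVP in the gas phase. For the ring it yields a reaction energy of -43.6 kcal/mol in electronic energy between the separate, relaxed molecules of the two sides at ωB97X-D/6-311+G(d,p)//B3LYP-D3(BJ)/def2-SVP in the gas phase. Set against B3LYP-D3(BJ)/def2-SVP, ωB97X-D/6-311+G(d,p)//B3LYP-D3(BJ)/def2-SVP raises the barrier, counted from the separated molecules, by 8.8 kcal/mol, both in electronic energy in the gas phase. Outside that comparison, ωB97M-V/def2-TZVP, which benchmarks usually find more accurate, gives this step a barrier of 16.3 kcal/mol and a reaction energy of -36.7 kcal/mol on the same geometries.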